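One bond has to be made and one broken in `N#CC[CH2:2][C:5][Cl:6]>>N#CC/[CH:2]=[CH:5]/[Cl:6]`. H2-C5 forms. H2-C2 breaks. The step drawn here, read from left to right, is a 1,2-shift of hydrogen in a singlet carbene. On the left stands a four-carbon nitrile whose far end is the carbene carbon C5. As drawn, C5 holds two bonds only, one of them to the chlorine Cl6, and carries no hydrogen. Its neighbour C2 is a methylene carbon: it holds H2, a second hydrogen and a cyanomethyl group. On the right stands a nitrile of the same four carbons with a chlorine-bearing alkene at its end. There C5 bears the former H2 beside Cl6, and C2 bears one hydrogen. C2-C5 rises to a double bond, drawn with Cl6 and the cyanomethyl group on opposite sides. Energies, geometries and harmonic frequencies alike come from B3LYP-D3(BJ)/def2-SVP, gas phase; a reaction energy here is the product side's energy less the reactant side's, taken between the reactant and the product, each at its lowest located minimum; in this class one molecule becomes another; free energies are for ideal gases at 298.15 K, each species at 1 atm. The correction of this step is +2.0 kcal/mol: its reaction energy is -60.3 kcal/mol in electronic energy and -58.3 kcal/mol in free energy. +0.7 kcal/mol is the entropy term by itself: with the count of molecules unchanged, translation carries over and rotation nearly so; the remaining +1.3 kcal/mol of the correction comes from zero-point energy and thermal enthalpy. Leaving the class aside and counting all 14,077 computed steps in which one molecule becomes another, none larger than 26 non-hydrogen atoms, the median of the corrections is 0.0 kcal/mol and four in five fall between -1.7 kcal/mol and +2.8 kcal/mol; so a step of no known class is estimated by its electronic reaction energy unchanged, with 2.8 kcal/mol as the margin. For the 117 steps counted in this class alone the correction has a median of +1.7 kcal/mol and spans +0.3 kcal/mol to +2.8 kcal/mol in four cases of five; this step's own correction lies inside that range. For a further step of the class: add 1.7 kcal/mol to its electronic reaction energy to obtain the one in free energy; margin 1.4 kcal/mol, that range's farthest reach from its median; neither margin says how accurate a reaction energy is at this level: each measures the spread of the correction. This step by the coarser rule: -60.3 kcal/mol unchanged, against -58.3 kcal/mol from the calculation, a gap of 2.0 kcal/mol, inside that rule's margin of 2.8 kcal/mol. With the class's median instead, -60.3 kcal/mol plus 1.7 kcal/mol makes -58.6 kcal/mol, 0.3 kcal/mol away from the computed -58.3 kcal/mol, inside the class's margin of 1.4 kcal/mol; on this step the class's rule is the closer of the two.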